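`C[C:1]#[N+:3][S-:2].FC(F)(F)[N:9]=[CH2:4]>>C[C:1]1=[N:3][S:2][CH2:4][N:9]1C(F)(F)F`

`[CH:1]#[N+:3][S-:2].FC(F)(F)[N:9]=[CH2:4]>>FC(F)(F)[N:9]1[CH:1]=[N:3][S:2][CH2:4]1`

The pair shown is made of two reactions of a single class: from left to right as drawn, a 1,3-dipolar cycloaddition of a nitrile sulfide to an imine each time.

Both reactions have the same imine on the left-hand side: the methylene carbon C4 is double-bonded to N9, and N9 carries a trifluoromethyl group. The second species on that side is, in each case, a nitrile sulfide, an open chain in which C1 is triple-bonded to N3 and N3 is bonded to S2, with a formal positive charge on N3 and a formal negative charge on S2. The right-hand side of each reaction is one neutral molecule built around a five-membered ring. Going round that ring, one meets C1, N3, S2, C4 and N9, and N9 is bonded back to C1. Two bonds stand there that the left-hand side lacks: C1-N9 and S2-C4. No connection between atoms is gone, but two multiple bonds are reduced: C1-N3 is double where it was triple, and N9-C4 drops to a single bond. The two formal charges are gone as well. The one group that is changed stands on C1: a methyl group in the methyl member, a hydrogen atom in the hydrogen member. On both sides of each reaction it sits directly on C1, an atom whose bonds change.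

The same structures, those optimised at B3LYP-D3(BJ)/def2-SVP, are used at both levels; lower means further towards the negative; at 1.0 kcal/mol or less apart, two reaction energies are too close to call; both reaction energies are defined alike: the difference between the separate, relaxed molecules of the two sides, with the left-hand side subtracted; the four reaction energies are electronic energies, computed for the gas phase. Taken at B3LYP-D3(BJ)/def2-SVP, the reaction energy is -42.5 kcal/mol in the methyl member's case and -45.9 kcal/mol in the hydrogen member's; the two differ by 3.4 kcal/mol, with the hydrogen member the lower. At ωB97M-V/def2-TZVP, -47.4 kcal/mol is computed as the reaction energy of the methyl member, -50.7 kcal/mol as that of the hydrogen member, so that the hydrogen member lies 3.3 kcal/mol lower. The hydrogen member's reaction energy less the methyl member's equals the energy of an exchange on paper, in which the hydrogen member's reaction runs forwards and the methyl member's backwards. The step from B3LYP-D3(BJ)/def2-SVP to ωB97M-V/def2-TZVP changes the reaction energy of the methyl member by -4.9 kcal/mol and that of the hydrogen member by -4.8 kcal/mol; with its sign, the difference is -3.4 kcal/mol before and -3.3 kcal/mol after the change, 0.1 kcal/mol apart. For 67 pairs from 56 reactions of the class, this change of level shifts a reaction energy by 5.4 kcal/mol and the difference within a pair by 0.7 kcal/mol, median sizes; in eight pairs out of ten the difference changes by at most 1.4 kcal/mol; a lower member can be named at B3LYP-D3(BJ)/def2-SVP in 51 pairs: at ωB97M-V/def2-TZVP the same member is lower in 49, the other in none, and the call is too close in 2; this pair was itself counted. If a further pair from the class is to be judged, no correction is applied: the difference at B3LYP-D3(BJ)/def2-SVP is taken over at ωB97M-V/def2-TZVP, and eight times out of ten that misses by 1.4 kcal/mol or less; in 49 of the 51 ranked pairs the lower member stays the same; for a single reaction energy the median shift is 5.4 kcal/mol, two times the difference's 0.7 kcal/mol or more; the counts compare one setting with the other and give no verdict on either level. For this pair the rule is off by 0.1 kcal/mol, a miss within the 1.4 kcal/mol that covers eight pairs in ten; at B3LYP-D3(BJ)/def2-SVP as at ωB97M-V/def2-TZVP, the lower reaction energy belongs to the hydrogen member.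

How often such an estimate holds was counted on some computed cases of the class; for further cases it may hold less often.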